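Start with what the drawing alone allows: `[CH:4]#[N+:9][S-:8].C[C:1](C)=[CH:3]c1ccoc1>>C[C:1]1(C)[CH:4]=[N:9][S:8][C@H:3]1c1ccoc1`. On the left, C4 carries one hydrogen and is triply bonded to N9, which bears the formal plus charge; S8, at the other end of that short chain, bears the formal minus charge. In the partner, C1 carries two methyl groups, while C3 carries one hydrogen and a furan ring, attached through a ring carbon that has no bond to the ring oxygen. The drawn changes are plain: C4-C1 forms, S8-C3 forms, C4-N9 drops to a double bond, and C1-C3 drops to a single bond. The product is a five-membered ring holding one sulfur, one nitrogen and three carbons.

As drawn, from left to right, this step is a 1,3-dipolar cycloaddition of a nitrile sulfide to an alkene.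

What has to be known before anyone quotes a barrier for this step? How high is the saddle point, and high in what: which kind of energy, counted from where, at which level, in which medium?

What follows is electronic energy at ωB97M-V/def2-TZVP on geometries from B3LYP-D3(BJ)/def2-SVP in the gas phase wherever nothing else is named, with each barrier counted from the separated molecules. On that footing, the calculation gives the step a 12.4 kcal/mol barrier in electronic energy above the separated molecules at ωB97M-V/def2-TZVP//B3LYP-D3(BJ)/def2-SVP in the gas phase.

Is that one number the whole answer? The next kind of energy brings a 13.4 kcal/mol barrier in electronic energy with zero-point energy above the separated molecules at ωB97M-V/def2-TZVP//B3LYP-D3(BJ)/def2-SVP in the gas phase. The enthalpy of activation is the difference in enthalpy between the saddle point and the separated molecules. For this step, the figure is a 12.8 kcal/mol barrier in enthalpy above the separated molecules at ωB97M-V/def2-TZVP//B3LYP-D3(BJ)/def2-SVP in the gas phase. Going from electronic energy to enthalpy at B3LYP-D3(BJ)/def2-SVP in the gas phase moves the barrier, counted from the separated molecules, by 0.4 kcal/mol, which counts as about the same.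

Free energy raises two further questions: how are the low modes treated, and which standard state applies? The harmonic treatment brings a 24.6 kcal/mol barrier in free energy (harmonic, 1 atm) above the separated molecules at ωB97M-V/def2-TZVP//B3LYP-D3(BJ)/def2-SVP in the gas phase. Going from electronic energy to free energy (harmonic, 1 atm) at B3LYP-D3(BJ)/def2-SVP in the gas phase raises the barrier, counted from the separated molecules, by 12.2 kcal/mol. With the low modes handled differently, the step has a 25.0 kcal/mol barrier in free energy (low modes after Grimme, 1 atm) above the separated molecules at ωB97M-V/def2-TZVP//B3LYP-D3(BJ)/def2-SVP in the gas phase. The other standard state brings a 22.7 kcal/mol barrier in free energy (harmonic, 1 M) above the separated molecules at ωB97M-V/def2-TZVP//B3LYP-D3(BJ)/def2-SVP in the gas phase. Both choices combined bring a 23.1 kcal/mol barrier in free energy (low modes after Grimme, 1 M) above the separated molecules at ωB97M-V/def2-TZVP//B3LYP-D3(BJ)/def2-SVP in the gas phase.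

What happens to the electronic barrier when the structures stay fixed and only the method of calculating the energy changes? With the saddle point and the minima on both sides kept as optimised at B3LYP-D3(BJ)/def2-SVP, the barrier in electronic energy above the separated molecules in the gas phase comes to 7.0 kcal/mol at B3LYP-D3(BJ)/def2-SVP, 15.2 kcal/mol at B3LYP/6-31G(d), 11.4 kcal/mol at M06-2X/6-311+G(d,p), 12.3 kcal/mol at ωB97X-D/6-311+G(d,p) and 12.4 kcal/mol at ωB97M-V/def2-TZVP. Each of those figures needs a stated reference, and the reference here is the level that produced the geometries. Set against B3LYP-D3(BJ)/def2-SVP, B3LYP/6-31G(d)//B3LYP-D3(BJ)/def2-SVP raises the barrier, counted from the separated molecules, by 8.2 kcal/mol, both in electronic energy in the gas phase. Next, set against B3LYP-D3(BJ)/def2-SVP, M06-2X/6-311+G(d,p)//B3LYP-D3(BJ)/def2-SVP raises the barrier, counted from the separated molecules, by 4.4 kcal/mol, both in electronic energy in the gas phase. Likewise, set against B3LYP-D3(BJ)/def2-SVP, ωB97X-D/6-311+G(d,p)//B3LYP-D3(BJ)/def2-SVP raises the barrier, counted from the separated molecules, by 5.3 kcal/mol, both in electronic energy in the gas phase.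

One question about the surroundings remains: what does a continuum around the molecules do to the barrier? Going from the gas phase to a conductor-like polarizable continuum model of acetonitrile at B3LYP-D3(BJ)/def2-SVP, in electronic energy, raises the barrier, counted from the separated molecules, by 2.0 kcal/mol, and going from the gas phase to the SMD (solvation model based on density) continuum model of acetonitrile at B3LYP-D3(BJ)/def2-SVP, in electronic energy, raises the barrier, counted from the separated molecules, by 2.4 kcal/mol. For the second medium, going from the gas phase to a conductor-like polarizable continuum model of toluene at B3LYP-D3(BJ)/def2-SVP, in electronic energy, raises the barrier, counted from the separated molecules, by 1.1 kcal/mol, and going from the gas phase to the SMD (solvation model based on density) continuum model of toluene at B3LYP-D3(BJ)/def2-SVP, in electronic energy, raises the barrier, counted from the separated molecules, by 2.1 kcal/mol.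

Where does the step lead? The step shows a -36.3 kcal/mol reaction energy in electronic energy between the minima at the two ends of the path at B3LYP-D3(BJ)/def2-SVP in the gas phase. The reaction has a -46.0 kcal/mol reaction energy in electronic energy between the minima at the two ends of the path at ωB97M-V/def2-TZVP//B3LYP-D3(BJ)/def2-SVP in the gas phase.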